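`CO[C:7]1=[C:8](O[Si](C)(C)C)[CH2:4][C:9](=O)[O:6][CH2:1]1`

At the reactant end of the path lies one molecule with a six-membered ring. Read round the ring, the atoms are C7, C8, C4, C9, O6 and C1. C7 carries a methoxy group and C8 a trimethylsilyloxy group, and these two carbons share the ring's double bond. C4 and C1 are methylene carbons. C9 carries the carbonyl oxygen, and O6 links C9 to C1.

The step as drawn is `CO[C:7]1=[C:8](O[Si](C)(C)C)[CH2:4][C:9](=O)[O:6][CH2:1]1>>CO[C:7]([C:8](O[Si](C)(C)C)=[CH2:4])=[CH2:1].O=[C:9]=[O:6]`.

The step drawn here, read from left to right, is a retro-hetero-Diels-Alder loss of carbon dioxide from a 3,6-dihydro-2-pyranone to a diene.

Set the two sides against each other. The ring is gone on the right, where an open chain of four carbons, C1, C7, C8 and C4, stands beside a molecule of carbon dioxide made of C9, O6 and the carbonyl oxygen. The methoxy group and the trimethylsilyloxy group stay on C7 and C8. Two ring bonds must break, C4-C9 and C1-O6. C4-C8 rises to a double bond, and so does C7-C1. C8-C7 drops to a single bond. O6-C9 rises to a double bond.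

Six bonds change in the step, and this leaves several things open. Where on the path does the transition state lie? How high does it stand? And do the two breaking bonds change together, or one after the other?

Look at C4-C9 and C1-O6, each with its length and its bond order; by bond order is meant the Wiberg bond order in the IAO basis. The bonds change within a certain stretch of the path, and places on the path are given as a percentage of that stretch. The level is B3LYP-D3(BJ)/def2-SVP in the gas phase and the energies are given in electronic energy, unless something else is named; a barrier is counted from the minimum at the reactant end of the path.

Start with the ring at the opening of that stretch, and look at the two bonds that are due to break. 1% into the stretch of the path in which the bonds change, the electronic energy at B3LYP-D3(BJ)/def2-SVP in the gas phase stands at 11.8 kcal/mol above the minimum at the reactant end of the path; C4-C9 is 1.52 Å long (bond order 0.94), C1-O6 is 1.56 Å long (0.85).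

Where does the transition state lie on the stretch? The transition state comes at 42% of the stretch of the path in which the bonds change. Next, look at the same two ring bonds at this point, at the carbon that leaves C4 and at the oxygen that leaves C1. 42% into the stretch of the path in which the bonds change, the electronic energy at B3LYP-D3(BJ)/def2-SVP in the gas phase stands at 30.7 kcal/mol above the minimum at the reactant end of the path; C4-C9 is 1.66 Å long (bond order 0.76), C1-O6 is 2.15 Å long (0.30).

The point at 42% of that stretch is not the path's end: its energy stands 37.6 kcal/mol above the minimum at the product end of the path. The path as a whole has a reaction energy of -6.9 kcal/mol in electronic energy between the minima at the two ends of the path at B3LYP-D3(BJ)/def2-SVP in the gas phase.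

How far have the bond changes come at the transition state, taken as a whole? Judged by how far the bond changes have come, the transition state is central.

And how high is the climb to it? The calculation puts it at a barrier of 30.7 kcal/mol in electronic energy above the minimum at the reactant end of the path at B3LYP-D3(BJ)/def2-SVP in the gas phase. Beside that stands a barrier of 36.2 kcal/mol in electronic energy above the minimum at the reactant end of the path at ωB97M-V/def2-TZVP//B3LYP-D3(BJ)/def2-SVP in the gas phase.

Does the change run in one stage, or does the path pause on the way? Along the path the bonds change in one stage.

That leaves the two breaking bonds side by side. Do they change together, or one after the other? Along the path C1-O6 changes before C4-C9. Each of the two has its own mark on the stretch. C1-O6 is half changed at 31% of the stretch of the path in which the bonds change, and C4-C9 is half changed at 64% of that stretch.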